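In `[CH:4]#[N+:5][NH-:7].CO/[CH:9]=[CH:8]/C>>CO[C@H:9]1[NH:7][N:5]=[CH:4][C@@H:8]1C`, the bonds that have to be made are C4-C8 and N7-C9, and the bonds already present that change are C4-N5, C8-C9 and N5-N7. As drawn, from left to right, this step is a 1,3-dipolar cycloaddition of a nitrile imine to an alkene. The nitrile imine `[CH:4]#[N+:5][NH-:7]` is a chain of three heavy atoms: C4, N5 and N7. C4 carries one hydrogen and is joined to N5 by a triple bond. N5 bears a formal positive charge, and N7 bears a formal negative charge and one hydrogen. Neither end of the chain carries any group beyond its hydrogen. The alkene `CO/[CH:9]=[CH:8]/C` has its double bond between C8 and C9, drawn with its two substituents trans. C9 bears a methoxy group, attached through its oxygen, and one hydrogen. C8 bears a methyl group and one hydrogen. Each alkene carbon thus has one group directly attached to it.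

Reading the labels across the arrow, the carbon end of the chain, C4, meets the methyl-bearing carbon C8, and the nitrogen end, N7, meets the methoxy-bearing carbon C9. C4-C8 forms, and N7-C9 forms. C4-N5 drops to a double bond, and C8-C9 drops to a single bond. N5-N7 is drawn as a single bond on both sides of the arrow. No drawn bond breaks entirely and no atom leaves: the product `CO[C@H:9]1[NH:7][N:5]=[CH:4][C@@H:8]1C` holds every atom of the two reactants, and the formal charges on N5 and N7 are absent from it. Its ring has five members, running C4, N5, N7, C9, C8. In that ring C4 keeps its hydrogen and N7 keeps its hydrogen. The methoxy group on C9 stands next to N7, and the methyl group on C8 stands next to C4. C8 and C9 are stereocentres in the product, each drawn with a defined configuration. At the saddle point the reacting atoms form a ring of five atoms.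

How far a bond has come means the share that it has made of its change in Wiberg bond order between the path's two ends; energies are electronic, at B3LYP-D3(BJ)/def2-SVP, in the gas phase, counted from the complex of the two partners. This step's barrier is 10.1 kcal/mol and its reaction energy -59.3 kcal/mol. At the saddle point C4-C8 measures 2.18 Å (bond order 0.32) and N7-C9 measures 2.61 Å (bond order 0.15). On the mean the two forming bonds have come 23% of their way at the saddle point; the 273 steps of its class computed alike show a median of 23%, eight of ten between 19% and 26%: this step lies inside that span. Cut in two at their median reaction energy, -56.0 kcal/mol, these steps part so: the more downhill half has its saddle points at a median of 22%, the other half at 25%: in this class the bonds have come less far at the saddle points of the more downhill steps; this step is of the more downhill half. Beside two other classes computed alike, from the most downhill on, each with its median reaction energy and the median of how far the bonds have come at its saddle points: this step's own class, 273 steps: -56.0 kcal/mol, 23%; 97 steps of the kind a transfer of two hydrogens from an amine borane to a carbonyl group: -15.3 kcal/mol, 38%; 58 steps of the kind a 1,5-electrocyclisation of a vinyldiazo compound to a 3H-pyrazole: -2.4 kcal/mol, 41%. In this step's class the bonds have come within 4 points of the class's median in eight of ten or more of the steps: so much to allow for on a next step of the class; less far the more downhill that next step is. At the more reliable ωB97M-V/def2-TZVP the median reaction energy for the 1,5-electrocyclisation of a vinyldiazo compound to a 3H-pyrazole would be about -9 kcal/mol in place of -2.4 kcal/mol.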